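`C[C:1](=[CH2:6])/[CH:4]=[CH:9]/Cl.[CH2:7]=[CH2:5]`

Trust no barrier before asking what it stands on. Begin with the ring of atoms in which the bonds change: at the saddle point the reacting atoms C1, C4, C9, C5, C7 and C6 form a ring of six. The diene `[CH2:6]=[C:1](C)/[CH:4]=[CH:9]/Cl` carries a methyl group on C1 and a chlorine on C9; its partner is `[CH2:7]=[CH2:5]`, made of C7 and C5. Written with labels, the step is `C[C:1](=[CH2:6])/[CH:4]=[CH:9]/Cl.[CH2:7]=[CH2:5]>>C[C:1]1=[CH:4][C@@H:9](Cl)[CH2:5][CH2:7][CH2:6]1`.

What has to happen in the drawn structures? C6-C7 forms and C9-C5 forms, two new bonds in the same step. C6-C1 drops to a single bond, C4-C9 drops to a single bond, and C7-C5 drops to a single bond. C1-C4 rises to a double bond. The product `C[C:1]1=[CH:4][C@@H:9](Cl)[CH2:5][CH2:7][CH2:6]1` is a cyclohexene whose chlorine stays on C9.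

So much can be read from the drawing. How high is the saddle point, and how does that number depend on the level that is asked? A convention has to be fixed beforehand: the level is B3LYP-D3(BJ)/def2-SVP in the gas phase and the energies are given in electronic energy, unless something else is named; a barrier is counted from the separated molecules. The saddle point and the minima on both sides were optimised at that level, and every other level is a single point on those structures.

What does each of the other levels do to the barrier? Start with the change of functional in the unchanged basis set: set against B3LYP-D3(BJ)/def2-SVP, PBE0-D3(BJ)/def2-SVP//B3LYP-D3(BJ)/def2-SVP lowers the barrier, counted from the separated molecules, by 1.9 kcal/mol, both in electronic energy in the gas phase. Which shift appears when this functional is paired with the triple-zeta basis set? Here set against B3LYP-D3(BJ)/def2-SVP, PBE0-D3(BJ)/def2-TZVP//B3LYP-D3(BJ)/def2-SVP moves the barrier, counted from the separated molecules, by 0.5 kcal/mol, which counts as about the same, both in electronic energy in the gas phase. The third level to question has its own functional and basis set: set against B3LYP-D3(BJ)/def2-SVP, M06-2X/6-311+G(d,p)//B3LYP-D3(BJ)/def2-SVP raises the barrier, counted from the separated molecules, by 3.7 kcal/mol, both in electronic energy in the gas phase. One level remains, and for it set against B3LYP-D3(BJ)/def2-SVP, ωB97M-V/def2-TZVP//B3LYP-D3(BJ)/def2-SVP raises the barrier, counted from the separated molecules, by 6.4 kcal/mol, both in electronic energy in the gas phase.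

A shift needs something to be set against. What is the starting figure? The geometry's own level yields a 16.1 kcal/mol barrier in electronic energy above the separated molecules at B3LYP-D3(BJ)/def2-SVP in the gas phase. And the other four, in the order already taken? The first single point returns a 14.2 kcal/mol barrier in electronic energy above the separated molecules at PBE0-D3(BJ)/def2-SVP//B3LYP-D3(BJ)/def2-SVP in the gas phase. With the triple-zeta basis set the computed value is a 16.6 kcal/mol barrier in electronic energy above the separated molecules at PBE0-D3(BJ)/def2-TZVP//B3LYP-D3(BJ)/def2-SVP in the gas phase. The third level has a 19.8 kcal/mol barrier in electronic energy above the separated molecules at M06-2X/6-311+G(d,p)//B3LYP-D3(BJ)/def2-SVP in the gas phase. For the fourth, the calculation finds a 22.5 kcal/mol barrier in electronic energy above the separated molecules at ωB97M-V/def2-TZVP//B3LYP-D3(BJ)/def2-SVP in the gas phase.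

What of the energy between the two sides of the step? At the geometry's own level there is a reaction energy in electronic energy between the separate, relaxed molecules of the two sides at B3LYP-D3(BJ)/def2-SVP in the gas phase that comes to -51.2 kcal/mol. The next level has a reaction energy in electronic energy between the separate, relaxed molecules of the two sides at PBE0-D3(BJ)/def2-SVP//B3LYP-D3(BJ)/def2-SVP in the gas phase that comes to -60.9 kcal/mol. Then comes a reaction energy in electronic energy between the separate, relaxed molecules of the two sides at PBE0-D3(BJ)/def2-TZVP//B3LYP-D3(BJ)/def2-SVP in the gas phase that comes to -54.5 kcal/mol. The third single point has a reaction energy in electronic energy between the separate, relaxed molecules of the two sides at M06-2X/6-311+G(d,p)//B3LYP-D3(BJ)/def2-SVP in the gas phase that comes to -51.6 kcal/mol. The remaining one brings a reaction energy in electronic energy between the separate, relaxed molecules of the two sides at ωB97M-V/def2-TZVP//B3LYP-D3(BJ)/def2-SVP in the gas phase that comes to -50.5 kcal/mol.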